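I start with what is drawn. The hydrogen member is `N/[CH:8]=[C:1](\N)C[CH2:9][CH:5]=O`, and the hydroxy member is `N/[CH:8]=[C:1](\N)C[CH:9](O)[CH:5]=O`. C8 and C1 share a double bond, and each bears an amino group. C5 is the aldehyde carbon, and C9 sits right next to it. The only change is the group on C9.

Now the bonds. C9-C1 forms and closes a three-membered ring. C5-C8 forms. C9-C5 breaks. The four reacting atoms make a ring of four at the transition state. C9 takes part in one forming bond and in the breaking bond. The varied group stands directly on a reacting atom.

What would one expect from that alone? The forecaster pictured negative charge building on the aldehyde oxygen as C8 attacks C5. It reasoned that the hydroxy hydrogen could turn toward that oxygen and steady the growing charge. The forecaster argued that the pull of the hydroxy group should also make C5 a readier target and help C9 carry its developing charge. It thought that an oxygen on a carbanion-like carbon and some added bulk at the new ring would count against this, but that these should weigh little. The hydroxy member was therefore expected to have the lower barrier, by a clear but limited margin.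

I need energies now, and what follows is electronic energy at ωB97M-V/def2-TZVP on geometries from B3LYP-D3(BJ)/def2-SVP in the gas phase wherever nothing else is named, with each barrier counted from the minimum at the reactant end of the path. On the pair, the calculation gives that the barrier in electronic energy above the minimum at the reactant end of the path at ωB97M-V/def2-TZVP//B3LYP-D3(BJ)/def2-SVP in the gas phase of the hydroxy member lies 8.0 kcal/mol below that of the hydrogen member. On the direction: the blind forecast that the hydroxy member would have the lower barrier holds: the barrier in electronic energy above the minimum at the reactant end of the path at ωB97M-V/def2-TZVP//B3LYP-D3(BJ)/def2-SVP in the gas phase for the hydroxy member, 44.8 kcal/mol, is lower than that for the hydrogen member, 52.8 kcal/mol. On the size of the gap: the blind forecast of 2.0 kcal/mol for the gap by which the hydroxy member would lie below the other, both barriers taken in electronic energy above the minimum at the reactant end of the path at ωB97M-V/def2-TZVP//B3LYP-D3(BJ)/def2-SVP in the gas phase, came out 6.0 kcal/mol too small.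

Next I look at each transition state. For that, the charges are IAO charges and the bond orders are of Wiberg's kind, in the IAO basis, at B3LYP-D3(BJ)/def2-SVP. The group stands on C9. I ask about its charge, and the calculation gives that the charge on C9 at the transition state of the hydrogen member, -0.41 e, is more negative than that at the transition state of the hydroxy member, 0.01 e. On the neighbouring aldehyde carbon, the charge on C5 at the transition state of the hydrogen member, 0.20 e, is more positive than that at the transition state of the hydroxy member, 0.12 e.

Then the closing bond from C9, where C9-C1 at the transition state of the hydrogen member, 2.15 Å, and that bond at the transition state of the hydroxy member, 2.14 Å, are about the same. For the bond from the aldehyde carbon to the enamine carbon, C5-C8 at the transition state of the hydroxy member, 1.53 Å, is shorter than that bond at the transition state of the hydrogen member, 1.58 Å. Within each member, at the transition state of the hydrogen member, C5-C8 is further along than C9-C5, and C5-C8 is further along than C9-C5 at the transition state of the hydroxy member. As for the place on the path, the transition state of the hydrogen member is central, while the transition state of the hydroxy member is late.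

Where does each step end? The calculation gives that the reaction energy in electronic energy between the minima at the two ends of the path at ωB97M-V/def2-TZVP//B3LYP-D3(BJ)/def2-SVP in the gas phase for the hydroxy member, 11.0 kcal/mol, is higher than that for the hydrogen member, 9.0 kcal/mol.

One bond is left, the breaking one, and here C9-C5 at the transition state of the hydroxy member, 2.21 Å, is longer than that bond at the transition state of the hydrogen member, 2.09 Å.

Which way does that distance go with the barrier in this pair?

In this pair the lower barrier in electronic energy above the minimum at the reactant end of the path at ωB97M-V/def2-TZVP//B3LYP-D3(BJ)/def2-SVP in the gas phase goes with the longer C9-C5 distance at the transition state.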